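A: How high is the barrier for this step?

B: Start with the drawing, and the height comes at the end. `[Rh+2:6]<-1<-2<-3<-4(<-[n:5]5cncc(-c6cc(cc(c6)F)F)c5-c5occ[cH:4]5)(<-[cH]5[cH]1[cH]2[cH-]3[cH]45)[O:3]C(=[O:1])C(C)(C)C>>[Rh+2:6]<-1<-2<-3<-4<-5(<-[cH]6[cH]4[cH]1[cH-]3[cH]62)(<-[O:3]=C([OH:1])C(C)(C)C)[c:4]1ccoc1-c1c(-c2cc(cc(c2)F)F)cnc[n:5]15`

A: What sort of step is this?

B: The change drawn is a metalation of an aromatic carbon by rhodium, with the proton passed to a bound carboxylate.

A: Where do the shapes and energies come from?

B: Behind the geometries and energies stands OrbMol v2, which is a neural network potential.

A: What sits on the metal?

B: At the start Rh6 carries cyclopentadienyl and pivalate. The carboxylate ends in a tert-butyl group; O3 sits on Rh6, and O1 is its carbonyl end. A pyrimidine ring also lends N5 to Rh6. That ring carries a difluorophenyl group and a furan ring on neighbouring carbons. C4 belongs to the furan, next to the carbon that links it to the pyrimidine, and it carries H4.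

A: Which atoms move?

B: By the drawing, Rh6-C4 and H4-O1 form, and C4-H4 breaks. In the end drawing, N5 and C4 share Rh6 in a single ring with the linking carbons, and the acid formed stays on Rh6 through O3. The drawing gives atoms and bonds and stops there; lengths, angles and energies stay open.

A: Then take C4 first. Does it reach Rh6 before the step?

B: At the start C4 touches Rh6, although the drawing gives no bond. Rh6-C4 passes from 2.51 Å before the step to 2.19 Å in the transition structure and to 2.01 Å after the step.

A: How far along is the hydrogen at the transition state?

B: C4-H4 goes from 1.08 Å before the step to 1.28 Å at the saddle. At the transition state H4-O1 is 1.36 Å, after the step 0.98 Å. The angle C4-H4-O1 is 169° in the transition structure.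

A: And the other bonds to Rh6?

B: At the saddle point Rh6-N5 stands at 2.10 Å; it is 2.11 Å before the step and 2.11 Å after the step. At the transition state Rh6-O3 comes to 2.06 Å; it is 2.02 Å before the step and 2.13 Å after the step.

A: What about the angles at the metal?

B: The angle N5-Rh6-C4 is 78° at the saddle point and 78° after the step. The angle O3-Rh6-C4 measures 99° in the transition state.

A: Is a counterion in the model?

B: The whole holds one positive charge overall, and the counterion was left out.

A: How were the energies refined?

B: OrbMol v2 approximates ωB97M-V/def2-TZVPD, and a small network taught at that level on similar steps corrected the electronic energies.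

A: Is anything left out of them?

B: Zero-point energy is not part of the electronic energies, while a hydrogen moves in this step.

A: On what footing do the numbers stand, and how high is the step?

B: Numbers mean gas-phase electronic energy, measured from the starting minimum. The step has a 7.9 kcal/mol barrier. The barrier belongs to one initial conformer.

A: Counted from which form?

B: The barrier is counted from the form with a free carboxylate arm, not from the chelate.

A: And the far side?

B: The step ends 12.8 kcal/mol below its start. The product faces a barrier that comes to 20.7 kcal/mol for the way back.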